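The forecaster thought at once of what separates the two drawn structures of this step. With labels on the reacting atoms, the step is `C[C@@:2]1([C:3](=O)c2ccc(C(F)(F)F)cc2)[CH:7]=[CH:9][CH:4]=[CH:5]1>>C[C:2]1=[CH:5][CH:4]=[CH:9][C@H:7]1[C:3](=O)c1ccc(C(F)(F)F)cc1`. As drawn, from left to right, this step is a [1,5]-sigmatropic shift of an acyl group around a cyclopentadiene ring.

Both structures contain a five-membered carbon ring. On the left, the ring carbon C2 carries the methyl group and the aroyl group, whose carbonyl carbon is C3, and the aryl ring bears a trifluoromethyl group para to the carbonyl. C7 is the ring neighbour of C2. The bond C3-C2 breaks and the bond C3-C7 forms. On the right, C2 keeps the methyl group and C7 carries the aroyl group and a hydrogen. Within the ring as drawn, C2-C5 and C9-C4 rise to double bonds, while C7-C9 and C4-C5 drop to single bonds.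

The forecaster pictured C3 bridged between C2 and C7 at the saddle point. The forecaster reasoned that an acyl carbon should migrate well because its pi system could overlap with the allyl-like fragment of the ring. The forecaster argued that the trifluoromethyl group should make C3 more electrophilic and help the bridging. The forecaster expected a barrier above that of a simple hydrogen shift but below that of a methyl shift. The forecaster judged that placing the methyl group on a ring double bond should make the step exothermic. The forecaster reasoned that an exothermic shift should put the saddle point on the reactant side. The forecaster expected C3-C2 to be stretched at that point and still shorter than C3-C7. The forecaster concluded that the transition state would be early.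

The first question for the calculation is the height of the climb. Energies are given in electronic energy at ωB97X-D/def2-TZVP//B3LYP-D3(BJ)/def2-SVP in the gas phase, unless something else is named, and a barrier is counted from the minimum at the reactant end of the path. For this step the calculation finds a barrier in electronic energy above the minimum at the reactant end of the path at ωB97X-D/def2-TZVP//B3LYP-D3(BJ)/def2-SVP in the gas phase that comes to 21.0 kcal/mol. The blind forecast of 23.0 kcal/mol for the barrier in electronic energy above the minimum at the reactant end of the path at ωB97X-D/def2-TZVP//B3LYP-D3(BJ)/def2-SVP in the gas phase was 2.0 kcal/mol too high, which counts as a hit. The two ends of the path are related by a reaction energy of -5.2 kcal/mol in electronic energy between the minima at the two ends of the path at ωB97X-D/def2-TZVP//B3LYP-D3(BJ)/def2-SVP in the gas phase.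

The geometry of the saddle point comes next. The bond that breaks begins with a C3-C2 distance of 1.55 Å at the reactant end of the path, and the saddle point shows a C3-C2 distance of 1.89 Å at the transition state. The forecast of 2.10 Å for C3-C2 was 0.21 Å too long. For the bond that forms, the optimised structure has a C3-C7 distance of 1.89 Å. The forecast of 2.25 Å for C3-C7 was 0.36 Å too long. The path then arrives at a C3-C7 distance of 1.53 Å at the product end of the path.

What can be said of the course of the change rests on the computed path and its bonding. The path has a single stage. Which bonds move along it? Along the path C3-C2 and C3-C7 change together.

The electronic structure gives a second view of the same saddle point. By bond order is meant the Wiberg bond order in the IAO basis, by charge the IAO charge, at B3LYP-D3(BJ)/def2-SVP. Within the ring, the saddle point shows C2-C5 with a bond order of 1.29 at the transition state and C9-C4 with a bond order of 1.42. The ring also has C7-C9 with a bond order of 1.34 and C4-C5 with a bond order of 1.45. The two bonds to the migrating carbon stand at C3-C2 with a bond order of 0.44 and C3-C7 with a bond order of 0.44. The calculation assigns this pair a synchronicity of 0.93 at the transition state.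

How far have the two bonds to C3 come? C3-C2 has covered 53% of the way to its product bond order at the transition state, and C3-C7 has covered 46% of the way to its product bond order. The two forming and breaking bonds have made 49% of their change in bond order on average. The blind forecast that the transition state would be early does not hold: the saddle point is central.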